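The methyl azide `C[N:3]=[N+:1]=[N-:5]` carries its methyl group on N3 and ends in N5. Its partner `C[C:8]#[C:6]C(F)F` is an alkyne with a methyl group on C8 and a difluoromethyl group on C6. In the other member, `C[C:8]#[C:6]c1c(F)c(F)c(F)c(F)c1F`, a pentafluorophenyl group stands on C6 in that place. The reaction is drawn as `C[N:3]=[N+:1]=[N-:5].C[C:8]#[C:6]C(F)F>>C[n:3]1[n:1][n:5][c:6](C(F)F)[c:8]1C`: N3-C8 and N5-C6 form, and a ring of five atoms closes. The group that varies sits directly on C6, an atom that gains a bond.

From the structures one would expect the two groups to act differently on the triple bond. The forecaster mistakenly pictured N5 as the nucleophilic end of the azide and N3 as its electrophilic end, though the substituted nitrogen, N3, is in fact the nucleophilic end and N5 the electrophilic one. It reasoned that the difluoromethyl group would act by induction alone and would make C6 the electrophilic alkyne carbon, which is probably mistaken, as such a group usually makes the far carbon, C8, the electrophilic one. On the forecaster's premises, bonding of N5 to C6 should then be the natural direction for this member. The forecaster expected the pentafluorophenyl group to withdraw through conjugation and to move the electrophilic site to C8. On its mistaken picture of the azide, the pairing of N5 with C6 would then run against the polarization of the alkyne. The two ortho fluorines were expected to sit close to the forming N5-C6 bond. The forecaster thought that bending the conjugated alkyne would cost more distortion energy. It concluded that the difluoromethyl member would have the lower barrier, and it guessed the size of the gap as well.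

Here the level is ωB97M-V/def2-TZVP//B3LYP-D3(BJ)/def2-SVP in the gas phase, energies are told in electronic energy and a barrier is measured from the complex of the two partners, save where something else is named. The blind forecast that the difluoromethyl member would have the lower barrier holds: the barrier in electronic energy above the complex of the two partners at ωB97M-V/def2-TZVP//B3LYP-D3(BJ)/def2-SVP in the gas phase for the difluoromethyl member, 23.9 kcal/mol, is lower than that for the pentafluorophenyl member, 25.4 kcal/mol. On the size of the gap, the blind forecast of 1.5 kcal/mol for the gap by which the difluoromethyl member would lie below the other, both barriers taken in electronic energy above the complex of the two partners at ωB97M-V/def2-TZVP//B3LYP-D3(BJ)/def2-SVP in the gas phase, came out exactly right, which counts as a hit. Read from one member to the other in the calculation, the barrier in electronic energy above the complex of the two partners at ωB97M-V/def2-TZVP//B3LYP-D3(BJ)/def2-SVP in the gas phase of the difluoromethyl member lies 1.5 kcal/mol below that of the pentafluorophenyl member.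

The transition states come next. The bond orders are of Wiberg's kind, in the IAO basis, at B3LYP-D3(BJ)/def2-SVP. The varied group stands on C6. The bond to ask about is therefore N5-C6, and beside it N3-C8 on the carbon with the methyl group. At the transition state of the difluoromethyl member, N5-C6 and N3-C8 are about equally far along. Turning to the aryl group, at the transition state of the pentafluorophenyl member, N3-C8 and N5-C6 are about equally far along. Set side by side, the two members are about the same in the mean share of their change in bond order that the two forming bonds have made, the share of its change in bond order that N3-C8 has made, the share of its change in bond order that N5-C6 has made and the synchronicity, all at the transition state. As for the place on the path, the transition state is early in both members.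

There remains the end of the step, the closed ring of each member. The reaction energy in electronic energy between the minima at the two ends of the path at ωB97M-V/def2-TZVP//B3LYP-D3(BJ)/def2-SVP in the gas phase for the pentafluorophenyl member, -69.6 kcal/mol, is higher than that for the difluoromethyl member, -73.9 kcal/mol.

The barriers can also be read at the level used for the geometries. The calculation there shows a barrier for the difluoromethyl member of 20.8 kcal/mol in electronic energy above the complex of the two partners at B3LYP-D3(BJ)/def2-SVP in the gas phase. Beside it stands a barrier for the pentafluorophenyl member of 22.5 kcal/mol in electronic energy above the complex of the two partners at B3LYP-D3(BJ)/def2-SVP in the gas phase.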